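`c1ccc2c(c1)CC[C@@H](c1ccncc1)[C:1]2=[O:2].[RuH:5]<-1<-2<-3<-4<-5<-6([N](CC[NH2:6]1)S(c1ccc(cc1)C)(=O)=O)<-[c]1([cH]2[cH]6[c]5(C(C)C)[cH]3[cH]14)C`

The tetralone ring system, the pyridyl group on the carbon beside C1, the tosyl group and the ring ligand on Ru5 stay the same on both sides of the step. The ketone, a tetralone bearing a pyridyl group, meets the ruthenium hydride in `c1ccc2c(c1)CC[C@@H](c1ccncc1)[C:1]2=[O:2].[RuH:5]<-1<-2<-3<-4<-5<-6([N](CC[NH2:6]1)S(c1ccc(cc1)C)(=O)=O)<-[c]1([cH]2[cH]6[c]5(C(C)C)[cH]3[cH]14)C>>c1ccc2c(c1)CC[C@@H](c1ccncc1)[C@H:1]2[OH:2].[Ru:5]1<-2<-3<-4<-5<-6(<-[c]7([cH]6[cH]5[c]4([cH]3[cH]27)C)C(C)C)[N](S(c2ccc(cc2)C)(=O)=O)CC[NH:6]1`. What happens here is the reduction of a carbonyl group by a ruthenium hydride and the amine bound beside it. H5 sits on Ru5 and H6 sits on N6, the amine nitrogen of the chelate, while the sulfonamide nitrogen, also on the metal, holds the tosyl group. OrbMol v2 (a neural network potential) provided coordinates and energies. At the start Ru5 bears cymene and a tosylated ethylenediamine. As drawn, C1-H5 and O2-H6 form, and Ru5-H5 and N6-H6 break. The aromatic ring on C1 points away from the ring ligand of Ru5, and the opposite arrangement was not computed. The two molecules lie together as one complex at the start and at the end.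

The forecaster saw the drawing, the kind of step, the method and a note on the starting form, but no number. The forecaster judged H5 fairly hydridic, with the ring ligand and the sulfonamide nitrogen both pushing density onto ruthenium, and it took H6 to be acidic through the attachment of N6 to the metal. It expected a hydrogen bond from H6 to O2 to hold the ketone in place in the reactant form. It reasoned that the transfer was concerted but uneven, with H5 reaching C1 first and H6 lagging until negative charge building on O2 drew the proton across. It weighed the lost aryl conjugation of the ketone and the inductive pull and bulk of the pyridyl group, and, with the favourable edge-to-face contact absent, it settled on a modest barrier. It reasoned that poorly stabilised charge separation at the saddle point pushed the hydride well ahead of the proton (a mistaken cause, as poor stabilisation of charge tends to keep the two transfers closer together), leaving the forming bond to carbon well stretched and the bond to the metal only somewhat extended. It judged the overall energy nearly neutral, with the lost metal hydride and carbonyl offset by the alcohol, the unsaturated amido metal and probably a hydrogen bond from the alcohol to nitrogen, and it committed to slightly uphill.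

The geometry comes first. The hydride still bridges metal and carbon at the transition state, nearer to carbon, while the proton is on the move. At the transition state C1-H5 comes to 1.20 Å, and Ru5-H5 is 2.01 Å at the saddle. The guess for C1-H5 in the transition structure, 1.50 Å, turned out 0.30 Å too long, and the guess for Ru5-H5 at the saddle, 1.76 Å, turned out 0.25 Å too short. At the saddle point O2-H6 stands at 1.42 Å, and N6-H6 comes to 1.12 Å at the transition state. At the transition state O2-C1 is 1.33 Å, and at the saddle point Ru5-N6 stands at 2.10 Å. At the transition state the angle Ru5-H5-C1 comes to 153°, and at the saddle point the angle N6-H6-O2 comes to 167°.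

The energies follow. OrbMol v2 aims to copy ωB97M-V/def2-TZVPD; a small network trained at that level on similar steps corrected the electronic energies. Electronic energies hold no zero-point energy, and a hydrogen moves in this step. Barriers count from the starting minimum, in gas-phase electronic energy. The computation yields a barrier of 19.2 kcal/mol. The barrier is counted from a single arrangement and conformer of the partners, and a lower one is not ruled out. For the barrier the guess was 10.0 kcal/mol, 9.2 kcal/mol too low. The second minimum sits 4.9 kcal/mol above the first, and from there the path has a return barrier of 14.3 kcal/mol. The guess for end minus start, 2.0 kcal/mol, lay 2.9 kcal/mol too low. The path runs through to the alcohol, and it is less sure that no ion pair, with the hydride alone moved, lies on the way behind a saddle point of its own. No bond lengths are given for the start and the end, as too few were checked.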